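Nothing is taken on trust here; the drawings come before any claim. The first reaction starts from `CC(N(C)N)[CH:9](C)[OH:11]`, the second reaction from `N[C:10]([C:3](=O)O)=[C:7](N)[NH2:8]`.

Read the first starting molecule atom by atom. It is a chain of four carbons whose two inner members carry the functional groups. C9 carries a terminal methyl group, the hydrogen H9, the hydroxyl oxygen O11 and the next carbon of the chain; O11 in turn carries H11. That next carbon holds the other terminal methyl group, one hydrogen and a nitrogen. The nitrogen holds a methyl group of its own and an amino group, which makes a hydrazine unit. The molecule is a secondary alcohol with a methylated hydrazine group on the neighbouring carbon. Count the bonds to hydrogen off the drawing: nine in the three methyl groups, two on the inner chain carbons, one on the hydroxyl oxygen, two on the amino group, fourteen altogether.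

The products are `CC(N(C)N)[C:9](C)=[O:11]` and `[H][H]`. Check the bonds one at a time. C9-H9 breaks. O11-H11 breaks. H11-H9 forms, and the two hydrogens depart joined to each other, a molecule of dihydrogen. C9-O11 rises to a double bond, which turns the alcohol carbon into a ketone carbon. Is anything else touched? The hydrazine group, the methyl groups and the carbon chain appear on both sides of the arrow unchanged. Two bonds break, one forms, and the reacting atoms C9, H9, H11 and O11 form a ring of four at the saddle point.

Now the second starting molecule. C10 and C7 are joined by a double bond. C7 carries two amino groups, one of them N8. C10 carries a third amino group and C3, the carbon of a carboxylic acid group with its carbonyl oxygen and its hydroxyl group. The bonds to hydrogen are six on the three amino groups and one on the acid hydroxyl, seven, every one of them on nitrogen or oxygen.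

The products are `O=[C:3](O)[NH2:8]` and `N[C:10]#[C:7]N`. C3-C10 breaks and C7-N8 breaks. C3-N8 forms: the amino group N8 passes from C7 to the acid carbon, and the fragment that departs is carbamic acid. C10-C7 rises from a double to a triple bond, and what stays is an alkyne with an amino group at each end. N8 keeps both of its hydrogens on either side of the arrow. Again two bonds break and one forms, and the reacting atoms C3, N8, C7 and C10 form a ring of four at the saddle point.

Put the two side by side. Each begins with a single molecule and ends with two. In each, two bonds break and one forms, and the reacting atoms form a ring of four. The differences are many. The alcohol has single bonds throughout at the start; the triamino acid has a carbon-carbon double bond and a carbonyl group. The alcohol has hydrogens on carbon; the acid has them on nitrogen and oxygen alone. In the alcohol both breaking bonds end at a hydrogen; in the acid both join heavy atoms, and a carbon skeleton is split. Reading the changing bonds off the two drawings, in the first reaction a hydrogen is among the atoms whose bonds form or break, in the second reaction none is; both start from one molecule and end as more than one.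

All barriers here stand at ωB97M-V/def2-TZVP on geometries from B3LYP-D3(BJ)/def2-SVP in the gas phase; each barrier is counted from the minimum at the reactant end of the path. Temperature 298.15 K; zero-point and thermal terms from a frequency calculation at B3LYP-D3(BJ)/def2-SVP. For the first reaction, in kcal/mol: 86.8 in electronic energy, 81.2 with zero-point energy, 81.0 as an enthalpy, 81.4 as a free energy (harmonic, 1 atm), 81.4 as a free energy (low modes after Grimme, 1 M). For the second reaction, in kcal/mol: 81.8 in electronic energy, 79.1 with zero-point energy, 79.1 as an enthalpy, 79.2 as a free energy (harmonic, 1 atm), 79.2 as a free energy (low modes after Grimme, 1 M). From 1 atm to 1 M neither free-energy barrier moves: in each reaction one species becomes one saddle point. Apart from the standard state, the last step moves the first reaction's barrier by 0.0 and the second's by 0.0 kcal/mol: the low modes' treatment after Grimme.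

With the alcohol that gives dihydrogen placed beside the acid that gives carbamic acid, in electronic energy the first reaction's barrier is the higher by 5.0 kcal/mol, in free energy (low modes after Grimme, 1 M) by 2.2 kcal/mol: the gap has shrunk by 2.8 kcal/mol. For the two four-membered bond changes, the calculation finds that zero-point energy shifts the first reaction's barrier by -5.6 and the second reaction's by -2.7 kcal/mol; 2.9 kcal/mol lies between the two steps, and the lower one is the first reaction's. Recall the bonds to hydrogen counted off each drawing: above 2,500 cm-1 the first reaction has fourteen modes in the reactant and twelve at the saddle point, the second seven and seven; in both the first count equals the number of bonds to hydrogen atoms. C9-H9 breaks and O11-H11 breaks in the alcohol, and in the calculation of the two zero-point steps the modes above 2,500 cm-1 give -9.5 in the first reaction and -0.2 kcal/mol in the second, 9.3 kcal/mol apart, the lower in the first reaction; all other modes together give +3.9 in the first and -2.5 kcal/mol in the second. Among computed pairs of reactions, the zero-point step is the lower where a hydrogen is among the atoms whose bonds form or break, as in 78 of 100 pairs of this kind. The modes above 2,500 cm-1 are the stretches of the bonds to hydrogen; in the first reaction the two bonds to hydrogen that break have no such stretch at the saddle point, and these stretches' zero-point energy comes off the barrier. Next come the relatives of the alcohol's ring of four, C9, H9, H11 and O11: among the 1,127 reactions from one molecule with a hydrogen among the atoms whose bonds form or break, whose changing bonds close a ring of four, the zero-point step has a median of -3.7 and its first and last tenth at -4.9 and -2.8 kcal/mol: the first reaction's, -5.6 kcal/mol, lies below the first. The acid's ring of C3, N8, C7 and C10 has relatives of its own: -2.7 kcal/mol is the second reaction's zero-point step; the 2,894 reactions from one molecule with no hydrogen among the atoms whose bonds form or break, whose changing bonds close a ring of four, have a median of -1.9, with the first tenth at -3.3 and the last at -0.8 kcal/mol: it lies between the two tenths.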